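What can I say about this barrier before anything is computed for this molecule? I start with the drawings. The reactant is `C=[CH:7][O:6][NH:3][C:4](C)=O`. A vinyl carbon, C7, hangs on O6. O6 is bonded to N3. N3 carries a hydrogen and the acyl carbon C4. The product is `C=[CH:7][N@@H+:3]([O-:6])[C:4](C)=O`. Now C7 sits on N3, and O6 is bonded to N3 alone. N3 is drawn with a positive charge, O6 with a negative one. So one bond forms and one bond breaks. N3-C7 forms. C7-O6 breaks. The bond between O6 and N3 stays as drawn. The vinyl group moves from one atom to its neighbour, so the reacting atoms N3, O6 and C7 make a ring of three atoms at the transition state.

I have no number for this molecule yet. I do have relatives. What makes them relatives, and how many of them are there?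

The members of the class share this much: N3-C7 forms, C7-O6 breaks, and N3-C4 changes its bond order, from one reactant molecule, in the RGD1 data set, computed anew at B3LYP-D3(BJ)/def2-SVP. Nothing else is shared by rule. The numbers of the class are counted over the 32 reactions of this class from the RGD1 data set that we have computed anew, each with a path of our own that joins its two ends.

Before I borrow an energy I fix the convention: energies are given in electronic energy at ωB97M-V/def2-TZVP//B3LYP-D3(BJ)/def2-SVP in the gas phase, unless something else is named, and a barrier is counted from the minimum at the reactant end of the path.

How close does such borrowing come? I check that before I trust it. The test over the members themselves yields a mean absolute error of 7.2 kcal/mol for the card's own estimate of the barrier in electronic energy (the median of the other members), each member left out in turn. I keep that figure beside me as the width of the tool.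

Now the anchor. The collection has a median barrier of the class of 52.5 kcal/mol in electronic energy above the minimum at the reactant end of the path. That is a median; it is not this reaction's barrier. The upper end of the spread is marked by a 90th-percentile barrier of the class of 74.7 kcal/mol. On the other side of the hill I note a median reaction energy of the class of 21.4 kcal/mol in electronic energy.

Next I turn the card on my own case. Here the class card's estimate of 52.5 kcal/mol for the barrier in electronic energy above the minimum at the reactant end of the path at ωB97M-V/def2-TZVP//B3LYP-D3(BJ)/def2-SVP in the gas phase, made without this reaction, came out 9.4 kcal/mol too low.

That clause already contains the answer, but I want the calculated energies of this molecule stated plainly. For the vinyl shift from O6 to N3 the calculation finds a barrier of 61.9 kcal/mol in electronic energy above the minimum at the reactant end of the path at ωB97M-V/def2-TZVP//B3LYP-D3(BJ)/def2-SVP in the gas phase. The product with its two drawn charges lies at a reaction energy of 29.9 kcal/mol in electronic energy between the minima at the two ends of the path at ωB97M-V/def2-TZVP//B3LYP-D3(BJ)/def2-SVP in the gas phase. Where on the path does the saddle point stand? In the computed path the transition state is late.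

The lengths remain. How stretched is the breaking bond among the relatives? Their saddle points show a median C7-O6 length of 1.76 Å at the transition states of the class, between a 10th-percentile C7-O6 length of 1.65 Å and a 90th-percentile C7-O6 length of 2.04 Å. What does the card say for my two bonds? For the new bond, the class card's estimate of 1.71 Å for N3-C7 at the transition state, made without this reaction, came out 0.13 Å too long. For the old bond, the class card's estimate of 1.80 Å for C7-O6 at the transition state, made without this reaction, came out 0.11 Å too long. The optimised saddle point of this reaction itself has N3-C7 at 1.58 Å and C7-O6 at 1.69 Å at the transition state.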